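`CCC[C:8]1=[CH:9][C:3](=[O:5])[C:1](=[O:4])[O:6]1`

A propyl group and a single hydrogen sit on the two alkene carbons of the reactant, C8 and C9, and carbonyl groups sit on the adjacent ring carbons C3 and C1: `CCC[C:8]1=[CH:9][C:3](=[O:5])[C:1](=[O:4])[O:6]1>>CCC[C:8]([CH:9]=[C:3]=[O:5])=[O:6].[C-:1]#[O+:4]`. The step drawn here, read from left to right, is a loss of carbon monoxide from a furan-2,3-dione to an alpha-oxoketene. The ring of the reactant has five atoms: O6, C1, C3, C9 and C8. The ring oxygen O6 links two carbons: C8, an alkene carbon that also bears the propyl group, and C1, a carbonyl carbon whose oxygen outside the ring is O4. The other ring neighbour of C1 is C3, the carbonyl carbon that bears O5, and the bond C1-C3 joins the two carbonyl groups directly. C3 is bonded in turn to C9, the alkene carbon with the hydrogen, and C9 is doubly bonded to C8. C1 therefore carries nothing beyond O4 and its two ring bonds. Both of those ring bonds, O6-C1 and C1-C3, break, so the ring opens and C1 departs with O4 as the separate molecule `[C-:1]#[O+:4]`. In that fragment C1-O4 is drawn as a triple bond, with a formal negative charge on C1 and a formal positive charge on O4. Three bonds of the remaining chain are redrawn: O6-C8 rises to a double bond, C9-C8 drops to a single bond, and C3-C9 rises to a double bond. The open-chain product `CCC[C:8](=[O:6])[CH:9]=[C:3]=[O:5]` has two new groups: a ketone at C8, which keeps the propyl group, and a ketene unit at C3, which now bears double bonds to both C9 and O5. Barriers from the reactant at its lowest located minimum, in electronic energy, in the gas phase, on geometries optimised at B3LYP-D3(BJ)/def2-SVP. This step's barrier reads 28.1 kcal/mol at B3LYP/def2-SVP and 27.4 kcal/mol at B3LYP-D3(BJ)/def2-SVP, a move by -0.7 kcal/mol. Eight of ten of the 219 steps of its class computed alike show a move between -1.0 kcal/mol and -0.2 kcal/mol, with a median of -0.5 kcal/mol: this step lies inside that span. The class's median move, -0.5 kcal/mol, is small: what counts on a next step of this class computed alike is the allowance: the barrier at B3LYP/def2-SVP with the median added came within 0.5 kcal/mol of the barrier at B3LYP-D3(BJ)/def2-SVP in eight of ten or more of these steps. Held against this step: the sum, 27.6 kcal/mol, lies 0.2 kcal/mol from the barrier at B3LYP-D3(BJ)/def2-SVP, 27.4 kcal/mol: inside the allowance.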